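`C[Si](C)(C)O[C@H:4]([CH2:9][CH:8]=[CH2:1])[CH:2]=[CH2:5]`

Two bonds carry this rearrangement: C1-C5 forms and C9-C4 breaks. Around them, C8-C9 and C4-C2 each rise to a double bond, while C1-C8 and C2-C5 each drop to a single bond. The six reacting atoms form a ring at the transition state, and the calculation finds a boat shape for both members.

The trimethylsiloxy member is `C[Si](C)(C)O[C@H:4]([CH2:9][CH:8]=[CH2:1])[CH:2]=[CH2:5]>>C[Si](C)(C)O/[CH:4]=[CH:2]/[CH2:5][CH2:1][CH:8]=[CH2:9]`. The isopropyl member is `CC(C)[C@@H:4]([CH2:9][CH:8]=[CH2:1])[CH:2]=[CH2:5]>>CC(C)/[CH:4]=[CH:2]/[CH2:5][CH2:1][CH:8]=[CH2:9]`. The two differ in one group only, the one on C4. That atom is an end of the breaking bond C9-C4, and in the product it is part of the new double bond C4-C2. The oxygen of the trimethylsiloxy group is attached directly to C4; in the other member a carbon of the isopropyl group stands there.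

What does this swap do to the barrier? How far has C9-C4 come at the saddle point, and how far C1-C5? What charge sits on C4?

For the energies, energies are given in electronic energy at ωB97M-V/def2-TZVP//B3LYP-D3(BJ)/def2-SVP in the gas phase, unless something else is named, and a barrier is counted from the reactant at its lowest located minimum. On the barrier, the barrier in electronic energy above the reactant at its lowest located minimum at ωB97M-V/def2-TZVP//B3LYP-D3(BJ)/def2-SVP in the gas phase of the trimethylsiloxy member lies 1.1 kcal/mol above that of the isopropyl member.

Now the transition states. A word on the quantities used: the bond orders are of Wiberg's kind, in the IAO basis and the charges are IAO charges, at B3LYP-D3(BJ)/def2-SVP. The group stands on C4. The bond to ask about next is C9-C4, set against its partner C1-C5. The calculation finds that at the transition state of the trimethylsiloxy member, C1-C5 is less advanced than C9-C4. Turning to the other substrate, at the transition state of the isopropyl member, C1-C5 is less advanced than C9-C4. As for the place on the path, the transition state is central in both members. Set side by side, the two members are about the same in the share of its change in bond order that C1-C5 has made, the share of its change in bond order that C9-C4 has made, the charge on C1, the charge on C9 and the charge on C5, all at the transition state.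

That leaves C4 itself, the atom that bears the changed group. Here the charge on C4 at the transition state of the trimethylsiloxy member, 0.10 e, is more positive than that at the transition state of the isopropyl member, -0.11 e.

Where does the step end? In the computed energies, the reaction energy in electronic energy between the separate, relaxed molecules of the two sides at ωB97M-V/def2-TZVP//B3LYP-D3(BJ)/def2-SVP in the gas phase for the isopropyl member, -1.9 kcal/mol, and that for the trimethylsiloxy member, -1.0 kcal/mol, are about the same.

The optimised geometries have energies of their own, and with these the barrier in electronic energy above the reactant at its lowest located minimum at B3LYP-D3(BJ)/def2-SVP in the gas phase for the isopropyl member, 38.9 kcal/mol, and that for the trimethylsiloxy member, 38.7 kcal/mol, are about the same. For steps of this kind the more reliable ωB97M-V/def2-TZVP puts the barrier about 7 kcal/mol higher than B3LYP-D3(BJ)/def2-SVP does.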